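The question: which bonds are lost and which are new in the step `N#Cc1ccc([C:5]2=[C:9](C(F)(F)F)[CH2:1][N:6]=[N:7][CH2:2]2)cc1>>N#Cc1ccc([C:5]([C:9](C(F)(F)F)=[CH2:1])=[CH2:2])cc1.[N:6]#[N:7]`, and between which labelled atoms? The reacting atoms C1 and C2 are methylene carbons of `N#Cc1ccc([C:5]2=[C:9](C(F)(F)F)[CH2:1][N:6]=[N:7][CH2:2]2)cc1`, each with two hydrogens and each bound to one ring nitrogen. Next to C1 stands C9, which carries the trifluoromethyl group; next to C2 stands C5, which carries a phenyl ring with a cyano group para to C5. The step drawn here, read from left to right, is a retro-Diels-Alder loss of dinitrogen from a 3,6-dihydropyridazine to a diene. The reactant is one neutral molecule, a six-membered ring of four carbons and two nitrogens, with a double bond between N6 and N7 and another between C5 and C9. The product side holds two molecules. One is `[CH2:2]=[C:5]([C:9](=[CH2:1])C(F)(F)F)c1ccc(C#N)cc1`, an open chain of the four carbons C1, C9, C5 and C2; the other is dinitrogen, `[N:6]#[N:7]`, made of N6 and N7. The bonds C1-N6 and C2-N7 break, and the ring is gone with them. Two bonds break, and the drawing marks none as forming between atoms that were apart. C1-C9 rises to a double bond. C5-C2 rises to a double bond. C9-C5 drops to a single bond. N7-N6 rises to a triple bond. C1 and C2 become the two methylene ends of the diene. A reaction energy here is the product side's energy less the reactant side's, taken between the separate, relaxed molecules of the two sides; the level is B3LYP-D3(BJ)/def2-SVP in the gas phase, for geometries and harmonic frequencies too; throughout this class one molecule becomes two. This step's reaction energy: -29.7 kcal/mol in electronic energy, -33.6 kcal/mol with zero-point energy; the correction is -3.9 kcal/mol. Zero-point energy is what vibrations hold even at absolute zero; one molecule ends as two, so some vibrations have turned into free motion, and the product side holds less zero-point energy. For the 8,144 computed steps of whatever class in which one molecule becomes two, the largest with 24 non-hydrogen atoms, the middle one of the corrections is -3.8 kcal/mol; four in five stay between -5.0 kcal/mol and -2.4 kcal/mol; for a step whose class is not counted, that gives: electronic reaction energy less 3.8 kcal/mol, margin 1.4 kcal/mol. In this one class 345 steps are counted: median correction -4.0 kcal/mol, four fifths of them between -4.3 kcal/mol and -3.7 kcal/mol; the step told here stands inside that range. The class's rule gives a further step's reaction energy with zero-point energy as its electronic reaction energy less 4.0 kcal/mol, give or take 0.3 kcal/mol, that range's farthest reach from its median; neither margin says how accurate a reaction energy is at this level: each measures the spread of the correction. For this step the coarser estimate is -33.5 kcal/mol, the computed value -33.6 kcal/mol: 0.1 kcal/mol away, inside the coarser rule's margin of 1.4 kcal/mol. By the class's median, -29.7 kcal/mol less 4.0 kcal/mol, the estimate for this step is -33.7 kcal/mol: a gap of 0.1 kcal/mol to the computed -33.6 kcal/mol, inside the class's margin of 0.3 kcal/mol; here the two rules come equally near. On the same geometries the more reliable ωB97M-V/def2-TZVP gives this step an electronic reaction energy of -36.3 kcal/mol.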